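Let us start at the reactant end of the path, with every bond still as drawn. You have `CC1=[N:8][CH2:7][CH2:2]NC1`, a six-membered ring. Go round it with me. N8 is doubly bonded to the carbon that bears the methyl group. On its other side N8 is singly bonded to C7, a methylene carbon that carries H7. C7 is joined to C2, another methylene carbon, and C2 is joined to the ring amine nitrogen.

Now look at the product, `CC(CN[CH3:2])=[N+:8]=[CH-:7]`. What is different? The ring is gone. The C2-C7 bond breaks, so the ring opens into a chain. The C7-H7 bond breaks as well, and a C2-H7 bond forms, which turns C2 into the methyl group on the amine nitrogen. C7 remains as the terminal carbon on N8, drawn with a negative formal charge next to a positive N8. The reacting atoms H7, C2 and C7 make a ring of three atoms at the transition state.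

That leaves you with questions. Where on the path does the transition state lie? How do the three bond changes stand relative to one another there? And how high is the climb?

Two conventions, so that you can read what comes. On bonding, charges are IAO charges and bond orders are Wiberg bond orders in the IAO basis. On energies, the level is B3LYP-D3(BJ)/def2-SVP in the gas phase and the energies are given in electronic energy, unless something else is named; a barrier is counted from the minimum at the reactant end of the path.

Walk with me onto the path and look at the three atoms H7, C2 and C7 at its start: 1% into the stretch of the path in which the bonds change, the electronic energy at B3LYP-D3(BJ)/def2-SVP in the gas phase stands at 34.2 kcal/mol above the minimum at the reactant end of the path; C2-H7 is 2.39 Å long (bond order 0.00), C7-H7 is 1.10 Å long (0.94), C2-C7 is 2.02 Å long (0.84).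

Next, where is the top? The calculation places it so that the transition state lies at 48% of the stretch of the path in which the bonds change. Look at the same three bonds there: 48% into the stretch of the path in which the bonds change, the electronic energy at B3LYP-D3(BJ)/def2-SVP in the gas phase stands at 76.0 kcal/mol above the minimum at the reactant end of the path; C2-H7 is 1.48 Å long (bond order 0.30), C7-H7 is 1.20 Å long (0.63), C2-C7 is 2.36 Å long (0.39).

How do the bonds compare at that point? Take the carbon-carbon bond against the new bond to hydrogen: at the transition state, C2-C7 is further along than C2-H7. Take it against the old bond to hydrogen: at the transition state, C7-H7 is less advanced than C2-C7. And the two bonds to H7 against each other? Here C7-H7 and C2-H7 are about equally far along at the transition state. Does the path pause anywhere between the ends? According to the calculation, the path runs in one stage.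

Now the height. The calculation gives a 76.0 kcal/mol barrier in electronic energy above the minimum at the reactant end of the path at B3LYP-D3(BJ)/def2-SVP in the gas phase. On the same geometries, the second method gives an 86.5 kcal/mol barrier in electronic energy above the minimum at the reactant end of the path at ωB97M-V/def2-TZVP//B3LYP-D3(BJ)/def2-SVP in the gas phase.

Finally, go on to the product end and check what H7 is attached to and how far apart C2 and C7 stand: 99% into the stretch of the path in which the bonds change, the electronic energy at B3LYP-D3(BJ)/def2-SVP in the gas phase stands at 55.5 kcal/mol above the minimum at the reactant end of the path; C2-H7 is 1.10 Å long (bond order 0.89), C7-H7 is 1.92 Å long (0.06), C2-C7 is 2.79 Å long (0.04).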